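Which bonds have to be made and broken in `N#C[C:2]1=[C:4](C#N)[C@@:10]2(C3CCC3)[CH:3]=[CH:11][C@@H:7]1[CH2:8][CH2:9]2>>N#C[c:2]1[c:4](C#N)[c:10](C2CCC2)[cH:3][cH:11][cH:7]1.[CH2:8]=[CH2:9]`, and what does its barrier come to in two kinds of calculation?

Two bonds have to break, C10-C9 and C7-C8, and the bonds to be made are added bonding between atoms that are already joined. The step drawn here, read from left to right, is a retro-Diels-Alder loss of an alkene from a bicyclooctadiene to an arene. The reactant has two bridgehead carbons, C7 and C10, joined by three bridges of two atoms each. One bridge is C2 and C4, a double bond whose two carbons each bear a cyano group, with C4 bonded to C10 and C2 bonded to C7. Another bridge is C3 and C11, a double bond with a hydrogen on each carbon, with C3 bonded to C10 and C11 bonded to C7. The remaining bridge is saturated: two methylene carbons, C8 on C7 and C9 on C10. The bridgeheads differ. C7 bears a hydrogen, and C10 bears a cyclobutyl group, which stays intact through the step.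

The two bonds that break are the ones tying the methylene bridge to the bridgeheads. C8-C9 rises to a double bond, and the two methylene carbons leave as ethene, `C=C`. The other six carbons make up the benzene ring of `N#C[c:2]1[cH:7][cH:11][cH:3][c:10](C2CCC2)[c:4]1C#N`. C10-C4, C10-C3, C2-C7 and C7-C11 gain double-bond character, and C4-C2 and C11-C3, double bonds as drawn in the reactant, are now bonds of that ring. In it the cyano groups stand on the neighbours C2 and C4, the cyclobutyl group stands on C10, and C3, C11 and C7 each bear a hydrogen.

On geometries from B3LYP-D3(BJ)/def2-SVP throughout: electronic energies in the gas phase, with barriers from the reactant at its lowest located minimum. +6.4 kcal/mol: by so much this step's barrier moves from B3LYP-D3(BJ)/def2-SVP, 28.8 kcal/mol, to ωB97M-V/def2-TZVP, 35.2 kcal/mol. The class's own record, 78 steps computed alike: a median move of +6.8 kcal/mol, eight of ten from +6.0 kcal/mol to +8.0 kcal/mol: this step lies inside that span. A next step of this class computed alike: its barrier at B3LYP-D3(BJ)/def2-SVP plus the class's median, give or take 1.2 kcal/mol, is what to expect at ωB97M-V/def2-TZVP: it held in eight of ten or more of these steps. This step's own sum, 35.6 kcal/mol, misses its barrier at ωB97M-V/def2-TZVP by 0.4 kcal/mol: within the allowance.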